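The diene `[CH2:8]=[CH:3]/[CH:7]=[CH:4]/OC(C)=O` is a chain of four carbons, C4, C7, C3 and C8. C4 bears an acetoxy group through oxygen, and C8 is an unsubstituted methylene end. The second molecule, `O=C/[CH:9]=[CH:2]/Cl`, has one carbon-carbon double bond, C9-C2, with an aldehyde group on C9 and a chlorine atom on C2. In the product `CC(=O)O[C@H:4]1[CH:7]=[CH:3][CH2:8][C@@H:9](C=O)[C@@H:2]1Cl` these six carbons make up a cyclohexene ring. C8-C9 forms and C4-C2 forms. C8-C3, C7-C4 and C9-C2 each drop to a single bond, and C3-C7 rises to a double bond. The carbons that carry acetoxy, chlorine and aldehyde groups stand next to one another in the new ring. At the transition state the reacting atoms form a ring of six atoms, in the endo arrangement.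

The forecaster reasoned that the acetoxy group pushes electron density into the diene chain. It reasoned that the aldehyde group and the chlorine pull density out of the other double bond, so that the two partners should suit each other and the barrier should lie below that of an unsubstituted pair. The forecaster argued that joining C4 to C2 and not to C9 would use only part of this polar help. It thought that a bond between two substituted carbons should cost something extra. For the reaction energy the forecaster reasoned that trading two pi bonds for two sigma bonds should release much energy, and that the three neighbouring groups on the ring would take a little of it back.

How high is the saddle point? On conventions, what follows is electronic energy at ωB97M-V/def2-TZVP on geometries from B3LYP-D3(BJ)/def2-SVP in the gas phase wherever nothing else is named, with each barrier counted from the separated molecules. The calculation finds a 17.8 kcal/mol barrier in electronic energy above the separated molecules at ωB97M-V/def2-TZVP//B3LYP-D3(BJ)/def2-SVP in the gas phase. On this height, the blind forecast of 19.0 kcal/mol for the barrier in electronic energy above the separated molecules at ωB97M-V/def2-TZVP//B3LYP-D3(BJ)/def2-SVP in the gas phase was 1.2 kcal/mol too high, which counts as a hit. For the ring closure as a whole the result is a reaction energy of -46.2 kcal/mol in electronic energy between the separate, relaxed molecules of the two sides at ωB97M-V/def2-TZVP//B3LYP-D3(BJ)/def2-SVP in the gas phase. The blind forecast of -36.0 kcal/mol for the reaction energy in electronic energy between the separate, relaxed molecules of the two sides at ωB97M-V/def2-TZVP//B3LYP-D3(BJ)/def2-SVP in the gas phase was 10.2 kcal/mol too high.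

The same saddle point can also be counted from another starting point. The two molecules form a complex on the way to the bond changes, and from there the climb is a 20.0 kcal/mol barrier in electronic energy above the complex of the two partners at ωB97M-V/def2-TZVP//B3LYP-D3(BJ)/def2-SVP in the gas phase. At the level of the geometries, counted from the complex of the two partners the barrier in electronic energy at B3LYP-D3(BJ)/def2-SVP in the gas phase is 4.8 kcal/mol higher than counted from the separated molecules. The depth of the complex is no sharp number here: in a double-zeta basis close partners borrow each other's basis functions, and that lowers both the complex and the transition state by a few kcal/mol against the separated molecules.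

The next variable is the level applied to the fixed geometries: the barrier in electronic energy above the separated molecules in the gas phase, always with the saddle point and the minima on both sides as optimised at B3LYP-D3(BJ)/def2-SVP, comes to 10.9 kcal/mol at B3LYP-D3(BJ)/def2-SVP, 23.5 kcal/mol at B3LYP/6-31G(d), 14.6 kcal/mol at M06-2X/6-311+G(d,p), 13.3 kcal/mol at M06-2X/6-31G(d) and 17.8 kcal/mol at ωB97M-V/def2-TZVP. Against the geometry's own level, going from B3LYP-D3(BJ)/def2-SVP to B3LYP/6-31G(d)//B3LYP-D3(BJ)/def2-SVP, in electronic energy in the gas phase, raises the barrier, counted from the separated molecules, by 12.7 kcal/mol. With another functional, going from B3LYP-D3(BJ)/def2-SVP to M06-2X/6-311+G(d,p)//B3LYP-D3(BJ)/def2-SVP, in electronic energy in the gas phase, raises the barrier, counted from the separated molecules, by 3.7 kcal/mol. In that functional's other basis, going from B3LYP-D3(BJ)/def2-SVP to M06-2X/6-31G(d)//B3LYP-D3(BJ)/def2-SVP, in electronic energy in the gas phase, raises the barrier, counted from the separated molecules, by 2.5 kcal/mol. The medium comes at the end. For acetonitrile, going from the gas phase to the SMD (solvation model based on density) continuum model of acetonitrile at B3LYP-D3(BJ)/def2-SVP, in electronic energy, moves the barrier, counted from the separated molecules, by 0.3 kcal/mol, which counts as about the same. For toluene, going from the gas phase to the SMD (solvation model based on density) continuum model of toluene at B3LYP-D3(BJ)/def2-SVP, in electronic energy, moves the barrier, counted from the separated molecules, by 0.3 kcal/mol, which counts as about the same.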